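`C/[C:2](=[N:7]\c1ccccc1Cl)[O:4][c:1]1ccccc1`

The bonds to look for are C1-N7 and C1-O4, in this reaction: `C/[C:2](=[N:7]\c1ccccc1Cl)[O:4][c:1]1ccccc1>>C[C:2]([N:7](c1ccccc1Cl)[c:1]1ccccc1)=[O:4]`. The step drawn here, read from left to right, is a Chapman rearrangement.

What is the reactant? It is an imidate. C2 carries a methyl group, a double bond to N7 and a single bond to O4. O4 carries a phenyl ring through its ring carbon C1, and N7 carries another benzene ring, one with a chlorine on the ring carbon next to the carbon bonded to N7. Which atoms do you have to watch? C1, O4, C2 and N7.

What has to happen at C1? C1-O4 breaks and C1-N7 forms. C1 is a ring carbon on both sides of the arrow and stays bonded to its two ring neighbours; what changes is the heteroatom on it, oxygen on the left and nitrogen on the right. And the three atoms of the imidate unit? O4-C2 rises to a double bond and C2-N7 drops to a single bond. You can count two bonds that change in order alone, on top of the one that forms and the one that breaks.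

What stays untouched? The methyl group on C2, the chlorine and its ring on N7, and every hydrogen. Neither structure carries a formal charge, and the two are isomers.

The product is a tertiary amide: N7 now bears two aryl rings and the acetyl carbon C2, and O4 is a carbonyl oxygen.

On geometries from B3LYP-D3(BJ)/def2-SVP throughout: electronic energies in the gas phase, with barriers from the reactant at its lowest located minimum. At B3LYP/def2-SVP this step's barrier is 43.6 kcal/mol, at B3LYP-D3(BJ)/def2-SVP 42.8 kcal/mol: a move by -0.8 kcal/mol. Of its class 102 steps are computed alike: for them that move has a median of -0.3 kcal/mol, and eight of ten lie between -1.2 kcal/mol and +0.2 kcal/mol: this step lies inside that span. The class's median move, -0.3 kcal/mol, is small: what counts on a next step of this class computed alike is the allowance: the barrier at B3LYP/def2-SVP with the median added came within 0.9 kcal/mol of the barrier at B3LYP-D3(BJ)/def2-SVP in eight of ten or more of these steps. For this step too the sum came within the allowance: 43.3 kcal/mol, 0.5 kcal/mol from its barrier at B3LYP-D3(BJ)/def2-SVP.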